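The first thought on seeing the structures goes to the nitrogen bridge: `c1ccc(O[C@@H]2C[C@H:1]3[CH:7]=[N:5][C@@H:3]2[N:9]=[N:8]3)cc1>>c1ccc(O[C@@H]2C[CH:1]=[CH:7][N:5]=[CH:3]2)cc1.[N:8]#[N:9]`.

As drawn, from left to right, this step is a retro-Diels-Alder loss of dinitrogen from the bridged adduct of an azine and an alkene or allene.

I read the drawing slowly. C1 and C3 are the bridgeheads. N8 and N9 form one bridge between them, with a double bond between the two nitrogens. C7 and N5 form a second bridge, with a double bond of their own. The third bridge has two carbons: a methylene carbon on C1 and the carbon bearing the phenoxy group on C3. Two bonds break, C1-N8 and N9-C3. The nitrogen pair leaves as a molecule of its own. C1-C7 rises to a double bond. N5-C7 drops to a single bond. C3-N5 rises to a double bond. What stays behind is a six-membered ring with a phenoxy group on it. I have the atoms straight, and now I follow the forecaster.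

The forecaster reasoned that the driving force should be large. It reasoned that the new nitrogen triple bond and the conjugated product ring should supply that force. It argued that the developing pi system should stabilise the transition state. It expected that help to show in the barrier, and it guessed a figure for it.

Next come the two breaking bonds. The forecaster reasoned that they should stretch unequally. C3 has N5 and N9 as neighbours. C1 has C7. The forecaster argued that partial cleavage of N9-C3 should put electron density on a carbon next to a nitrogen lone pair, and, mistakenly, that this lone pair should stabilise it, though a lone pair in fact repels added electron density. It judged that the phenoxy-bearing carbon should add a weak inductive effect. It thought that C7 should offer C1 nothing of the kind. The forecaster concluded that N9-C3 should be the longer bond at the transition state. It expected C1-N8 to be the shorter one, and it guessed a length for each.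

One question remains on the forecaster's side. It reasoned that a step so strongly downhill should reach its transition state early.

I turn to the calculation. Energies are given in electronic energy at ωB97M-V/def2-TZVP//B3LYP-D3(BJ)/def2-SVP in the gas phase and a barrier is counted from the minimum at the reactant end of the path, unless something else is named.

Which number do I want first? The barrier. The climb comes out as a 10.5 kcal/mol barrier above the minimum at the reactant end of the path, in electronic energy at ωB97M-V/def2-TZVP//B3LYP-D3(BJ)/def2-SVP in the gas phase. The blind forecast of 28.0 kcal/mol for the barrier in electronic energy above the minimum at the reactant end of the path at ωB97M-V/def2-TZVP//B3LYP-D3(BJ)/def2-SVP in the gas phase was 17.5 kcal/mol too high. The balance of the whole step is a -35.1 kcal/mol reaction energy between the minima at the two ends of the path, in electronic energy at ωB97M-V/def2-TZVP//B3LYP-D3(BJ)/def2-SVP in the gas phase. The path runs in one stage.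

Now the geometry, one bond at a time. I begin with C1-N8 measuring 1.51 Å at the reactant end of the path. Next comes C1-N8 measuring 1.86 Å at the transition state. The forecast of 2.10 Å for C1-N8 was 0.24 Å too long.

I do the same for the other bond. The optimised reactant has N9-C3 measuring 1.51 Å at the reactant end of the path. Then comes N9-C3 measuring 1.78 Å at the transition state. The forecast of 2.25 Å for N9-C3 was 0.47 Å too long. Setting the two side by side, N9-C3 at the transition state, 1.78 Å, is shorter than C1-N8, 1.86 Å. The forecast that N9-C3 would be the longer bond does not hold.

Lengths are one measure, and I want a second. The charges are IAO charges and the bond orders are of Wiberg's kind, in the IAO basis, at B3LYP-D3(BJ)/def2-SVP. The two breaking bonds show a C1-N8 bond order of 0.56 at the transition state and an N9-C3 bond order of 0.60. Around the ring I read a C1-C7 bond order of 1.25, a C3-N5 bond order of 1.27 and an N5-C7 bond order of 1.58. The departing nitrogen pair has an N8-N9 bond order of 2.34.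

How far has each breaking bond come? C1-N8 has covered 40% of the way to its product bond order. N9-C3 has covered 36% of the way to its product bond order. At the transition state, C1-N8 and N9-C3 are about equally far along. On average the two breaking bonds stand at 38% of their change in bond order at the transition state.

That leaves the position of the saddle point on the path. The blind forecast that the transition state would be early holds: this is an early transition state.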